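In `C[CH:5]=[C:9](O)O`, C9 carries two hydroxy groups, and C5, joined to it by the double bond, carries a methyl group. In `N[CH:4]=[O:1]`, C4 carries an amino group and a double bond to O1. The whole step is drawn as `C[CH:5]=[C:9](O)O.N[CH:4]=[O:1]>>C[CH:5]1[O:1][CH:4](N)[C:9]1(O)O`.

Which bonds have to change? C9-C4 and C5-O1 are the new bonds, and they close a ring of four atoms in the product, with C5, O1, C4 and C9 in turn around it. C9-C5 drops to a single bond, and C4-O1 drops to a single bond.

Where does the geometry of this step come from? The saddle point and the minima on both sides were optimised at B3LYP-D3(BJ)/def2-SVP in the gas phase, and at the saddle point the reacting atoms form a ring of four atoms.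

How high is this saddle point? Barriers are counted from the separated molecules; unless something else is named they are given in electronic energy, in the gas phase, at B3LYP-D3(BJ)/def2-SVP. The calculation finds a 59.6 kcal/mol barrier in electronic energy above the separated molecules at B3LYP-D3(BJ)/def2-SVP in the gas phase.

What do other levels give for these structures? Three further levels enter as single points on the optimised saddle point and minima. The level that keeps the basis set of the optimisation gives a 65.1 kcal/mol barrier in electronic energy above the separated molecules at B3LYP/def2-SVP//B3LYP-D3(BJ)/def2-SVP in the gas phase. A second single point comes to a 62.9 kcal/mol barrier in electronic energy above the separated molecules at M06-2X/def2-TZVP//B3LYP-D3(BJ)/def2-SVP in the gas phase. The third yields a 61.0 kcal/mol barrier in electronic energy above the separated molecules at ωB97M-V/def2-TZVP//B3LYP-D3(BJ)/def2-SVP in the gas phase.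

What part does the dispersion term play at the level of the optimisation? At B3LYP-D3(BJ)/def2-SVP, in electronic energy, the D3(BJ) dispersion term lowers the barrier, counted from the separated molecules, by 5.5 kcal/mol.

And how large is the shift for each of the two remaining levels? Take them in the order used above. Going from B3LYP-D3(BJ)/def2-SVP to M06-2X/def2-TZVP//B3LYP-D3(BJ)/def2-SVP, in electronic energy in the gas phase, raises the barrier, counted from the separated molecules, by 3.3 kcal/mol. Going from B3LYP-D3(BJ)/def2-SVP to ωB97M-V/def2-TZVP//B3LYP-D3(BJ)/def2-SVP, in electronic energy in the gas phase, raises the barrier, counted from the separated molecules, by 1.4 kcal/mol.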